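`N#C/[CH:9]=[CH:8]/[CH:4]=[CH2:3].C[N:7]=[O:6]`

Two bonds have to be made, and none breaks outright: C9-N7 forms between the cyano-bearing end of the carbon chain and the nitrogen of the nitroso group, and C3-O6 forms between the methylene end of that chain and the oxygen. The remaining changes shift the double bonds. C8-C4 rises to a double bond. C9-C8 drops to a single bond, C4-C3 drops to a single bond, and N7-O6 drops to a single bond.

The carbon partner is the diene `N#C/[CH:9]=[CH:8]/[CH:4]=[CH2:3]`, a straight chain of four carbons. Its cyano group sits on C9, which also carries one hydrogen. C8 and C4 are the two inner carbons of the chain, each with one hydrogen and no other group. C3 is the open end, a methylene carbon with two hydrogens.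

The other partner is nitrosomethane, `C[N:7]=[O:6]`. A methyl group sits on N7, and O6 is a terminal oxygen with no group on it.

The product is `C[N:7]1[C@@H:9](C#N)[CH:8]=[CH:4][CH2:3][O:6]1`, a ring of six atoms. Reading around it, the order is N7, C9, C8, C4, C3, O6, and O6 links back to N7, so the nitrogen and oxygen of the nitroso group stand side by side in the ring. The methyl group stays on N7, now a ring nitrogen bonded to O6, C9 and the methyl carbon. The cyano group stays on C9, now a ring carbon next to N7, and C9 is drawn as a stereocentre of one defined configuration, with cyano, hydrogen, N7 and C8 as its four neighbours. C3 remains a methylene carbon, now part of the ring and bonded to O6. The one carbon-carbon double bond of the product lies inside the ring, between C9 and C3 on the carbon side.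

This reaction's class has a card, which rests on 54 reactions of our own computing; each is, as drawn, a hetero-Diels-Alder reaction of a diene with a heterodienophile, and has a path that joins its two ends; all of them are computed here along the path that takes the exo approach, form pairings other than those of a cyclopentadiene, a furan, butadiene or a 1-substituted open-chain diene with an aliphatic aldehyde, and have 7 to 10 non-hydrogen atoms in all. At ωB97M-V/def2-TZVP//B3LYP-D3(BJ)/def2-SVP in the gas phase, all energies are electronic; a barrier counts from the separated molecules. The card's barriers have a median of 22.3 kcal/mol; eight of ten lie between 19.9 kcal/mol and 29.4 kcal/mol. Tried on its own members, each left out in turn, the median of the others misses the calculated barrier by 2.8 kcal/mol on the mean; 52% of these estimates lie within two kcal/mol. Left out in its turn, this reaction is given 22.3 kcal/mol. The calculation gives a barrier of 22.6 kcal/mol. That lies inside the span of the card's middle eight tenths. At 0.3 kcal/mol too low, the estimate's miss is smaller than the card's mean error of 2.8 kcal/mol. At the saddle point, C9-N7: between 1.74 Å and 2.08 Å in eight of ten of the card's reactions, 1.95 Å by the card's estimate, 2.02 Å in the calculation; C3-O6: between 2.00 Å and 2.30 Å in eight of ten of the card's reactions, 2.19 Å by the card's estimate, 2.02 Å in the calculation. Judged by how far the bond changes have come, the transition state is central.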